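Notes to self on the fragmentation of `C[C@@H:7]([CH:1]=O)[CH2:9][C:6]#N`. Start with the bonds. C1-C6 forms; C7-C1 breaks; C9-C6 breaks. C7-C9, drawn single in the reactant, rises to a double bond in the product. With labels the whole thing is `C[C@@H:7]([CH:1]=O)[CH2:9][C:6]#N>>C[CH:7]=[CH2:9].N#[C:6][CH:1]=O`.

Reading the reactant as drawn: C7 carries a methyl group, the aldehyde carbon C1 and the methylene carbon C9. C9 in turn carries the nitrile carbon C6. So C1 and C6 hang on neighbouring carbons of the chain. For the step to go, both have to let go of that chain and join each other. What is left of the chain is `[CH2:9]=[CH:7]C`, and the joined formyl and cyano groups leave as `N#[C:6][CH:1]=O`. At the saddle point the reacting atoms C1, C7, C9 and C6 form a ring of four atoms.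

The saddle point and the minima on both sides of it were optimised at B3LYP-D3(BJ)/def2-SVP in the gas phase. Every other level below is a single point on those geometries.

Questions I want answered before I quote any value from this step. How high is the barrier for swapping two carbon-carbon bonds for one new one plus a double bond? What does each of the other levels give for the same saddle point? How many kilocalories lie between each of them and the geometry's own level?

Convention before any energy: barriers are counted from the minimum at the reactant end of the path; unless something else is named they are given in electronic energy, in the gas phase, at B3LYP-D3(BJ)/def2-SVP.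

For the climb out of the reactant minimum, the barrier in electronic energy above the minimum at the reactant end of the path in the gas phase, always with the saddle point and the minima on both sides as optimised at B3LYP-D3(BJ)/def2-SVP, comes to 84.1 kcal/mol at B3LYP-D3(BJ)/def2-SVP, 84.0 kcal/mol at B3LYP/def2-SVP, 87.5 kcal/mol at M06-2X/def2-TZVP and 87.6 kcal/mol at ωB97M-V/def2-TZVP.

Now the energy balance of the step, taken in the same order of levels. At the geometry's own level the calculation gives a reaction energy in electronic energy between the minima at the two ends of the path at B3LYP-D3(BJ)/def2-SVP in the gas phase that comes to 29.9 kcal/mol. Leaving out the dispersion term, there is a reaction energy in electronic energy between the minima at the two ends of the path at B3LYP/def2-SVP//B3LYP-D3(BJ)/def2-SVP in the gas phase that comes to 29.0 kcal/mol. Next comes a reaction energy in electronic energy between the minima at the two ends of the path at M06-2X/def2-TZVP//B3LYP-D3(BJ)/def2-SVP in the gas phase that comes to 32.1 kcal/mol. The fourth entry is a reaction energy in electronic energy between the minima at the two ends of the path at ωB97M-V/def2-TZVP//B3LYP-D3(BJ)/def2-SVP in the gas phase that comes to 32.1 kcal/mol.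

Then the shifts of the barrier against the geometry's own level, same order again. On the dispersion term: at B3LYP-D3(BJ)/def2-SVP, in electronic energy, the D3(BJ) dispersion term moves the barrier, counted from the minimum at the reactant end of the path, by 0.1 kcal/mol, which counts as about the same. For the next level, set against B3LYP-D3(BJ)/def2-SVP, M06-2X/def2-TZVP//B3LYP-D3(BJ)/def2-SVP raises the barrier, counted from the minimum at the reactant end of the path, by 3.4 kcal/mol, both in electronic energy in the gas phase. And for the remaining one, set against B3LYP-D3(BJ)/def2-SVP, ωB97M-V/def2-TZVP//B3LYP-D3(BJ)/def2-SVP raises the barrier, counted from the minimum at the reactant end of the path, by 3.5 kcal/mol, both in electronic energy in the gas phase.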